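In `C[C:5](=O)[O:1]/[CH:3]=[CH:9]\[CH:7]=[N:8]\c1ccccc1>>C[C:5](=O)[N:8](c1ccccc1)/[CH:7]=[CH:9]\[CH:3]=[O:1]`, an acetyl group sits on O1 and a phenyl group on N8. As drawn, from left to right, this step is a 1,5-shift of an acyl group from oxygen to nitrogen. The reactant holds an enol acetate and an imine in one molecule: O1 is joined to C3, C3 is double-bonded to C9, C9 is joined to C7, and C7 is double-bonded to N8. Each of C3, C9 and C7 bears one hydrogen. C5, the carbonyl carbon of the acetyl group, carries a methyl group and a doubly bonded oxygen. N8 has two bonded partners in the reactant, C7 and a carbon of the phenyl group. In the step, N8-C5 forms and O1-C5 breaks: C5 passes from O1 to N8. In the same step, C3-O1 rises to a double bond, N8-C7 drops to a single bond, C7-C9 rises to a double bond, and C9-C3 drops to a single bond. The product is an amide at N8, and C3 is an aldehyde carbon bearing one hydrogen. Nothing was optimised in a solvent model: the gas-phase geometries are kept, and the energy in such a model is computed on them as they are; as its zero a barrier has the reactant at its lowest located minimum; barriers are told in electronic energy, at B3LYP-D3(BJ)/def2-SVP. This step has a barrier of 12.9 kcal/mol in the gas phase and one of 12.4 kcal/mol in a conductor-like polarizable continuum model of acetonitrile: the change of medium shifts the barrier by -0.5 kcal/mol. Taking the 155 counted steps of the class together, the median shift of the barrier is -1.8 kcal/mol; eight of ten lie between -2.9 kcal/mol and -0.5 kcal/mol; this step is one of the counted; it lies at the upper edge of that span. When a further step of the class is taken up, take 1.8 kcal/mol off the value in the gas phase, and the result estimates that step's barrier in the conductor-like model of acetonitrile, the margin being 1.3 kcal/mol (so far does the span reach from its median); the margin tells how well the one medium's barrier can stand in for the other's, nothing on the continuum model's accuracy; more than half of the median shift is margin here (1.3 kcal/mol of 1.8 kcal/mol): the direction carries to a further step, the size much less so. Taking this step as the case, 12.9 kcal/mol less 1.8 kcal/mol is 11.1 kcal/mol, while the conductor-like model of acetonitrile gives 12.4 kcal/mol, a distance of 1.3 kcal/mol, inside the margin; the barrier in the gas phase, left as it is, lies 0.5 kcal/mol from the value computed in the conductor-like model of acetonitrile: nearer than the rule's estimate.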